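Three bonds have to be made or broken in `COC(=O)[C:4]1([C:9](=O)[N:2]=[N+:3]=[N-:1])CCC1>>COC(=O)[C:4]1([N:2]=[C:9]=O)CCC1.[N:3]#[N:1]`: C4-N2 forms, while C4-C9 and N2-N3 break. The step drawn here, read from left to right, is a Curtius rearrangement. On the left stands one molecule, an acyl azide. Its carbonyl carbon C9 carries an oxygen and the azide chain of N2, N3 and N1, in which N2 is double-bonded to N3, N3 bears a formal positive charge and is double-bonded to N1, and N1 bears a formal negative charge. C9 is attached to C4, a member of a four-membered carbocycle. C4 has no hydrogen: besides its two ring neighbours, both methylene carbons, it bears C9 and the carbonyl carbon of a methyl ester group. On the right stand two molecules. One is an isocyanate, in which N2 is the atom attached to C4 and the chain of N2, C9 and oxygen is drawn with two double bonds. C9-N2 rises to a double bond. The other is dinitrogen, made of N3 and N1, with N3-N1 drawn as a triple bond. Every atom of both products is drawn uncharged. The energies are electronic, in the gas phase; both levels are run on one set of geometries, from B3LYP-D3(BJ)/def2-SVP; each reaction energy is taken between the separate, relaxed molecules of the two sides. The reaction energy of this step is -48.3 kcal/mol at B3LYP/def2-SVP, -45.0 kcal/mol at B3LYP-D3(BJ)/def2-SVP: the reaction energy shifts by +3.3 kcal/mol. Over 224 counted steps of this class, the same change of level shifts the reaction energy by +3.2 kcal/mol in the median, by +2.4 kcal/mol to +3.8 kcal/mol in eight of ten; this step, one of those counted, lies inside that span. Given a further step of the class, the reaction energy at B3LYP-D3(BJ)/def2-SVP is estimated as the one at B3LYP/def2-SVP plus 3.2 kcal/mol, give or take 0.8 kcal/mol (how far that span reaches from its median); the margin is on the shift between the two levels alone, not on how accurate either level is. This step by the rule: -48.3 kcal/mol plus 3.2 kcal/mol comes to -45.1 kcal/mol; at B3LYP-D3(BJ)/def2-SVP the calculation gives -45.0 kcal/mol, a gap of 0.1 kcal/mol, inside the margin. This step's reaction energy is better taken from ωB97M-V/def2-TZVP, which on the same geometries gives -54.1 kcal/mol.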